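`C=C[C:1]#[N+:2][O-:6].CO/[CH:8]=[CH:7]/[N+](=O)[O-]>>C=C[C:1]1=[N:2][O:6][C@H:7]([N+](=O)[O-])[C@H:8]1OC`

`C=C[C:1]#[N+:2][O-:6].O=[N+]([O-])/[CH:7]=[CH:8]/C1CC1>>C=C[C:1]1=[N:2][O:6][C@H:7]([N+](=O)[O-])[C@H:8]1C1CC1`

Each of the two reactions drawn here, read from left to right, is a 1,3-dipolar cycloaddition of a nitrile oxide to an alkene.

Both reactions share one nitrile oxide, with the chain C1, N2, O6 and a vinyl group on C1, and in both it meets an alkene whose C7-C8 double bond carries a nitro group on C7. The reacting atoms are paired alike in each case: the new C1-C8 bond forms between the nitrile oxide carbon and the alkene carbon C8, and the new O6-C7 bond forms between the terminal oxygen and the nitro-bearing carbon C7. No bond is drawn as breaking. C8-C7 drops to a single bond, and C1-N2, triple in the nitrile oxide, is drawn as a double bond in the product. The one group that is changed stands on C8, an atom of the new C1-C8 bond. In the methoxy member C8 carries a methoxy group, attached through its oxygen; in the cyclopropyl member C8 carries a cyclopropyl ring, attached through a ring carbon. Each product is a five-membered ring of C1, N2, O6, C7 and C8, with the vinyl group on C1, the nitro group on C7 and the changed group on C8.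

All barriers here come from one level, B3LYP-D3(BJ)/def2-SVP, in the gas phase; one set of geometries, from B3LYP-D3(BJ)/def2-SVP, serves both kinds of energy, and the harmonic frequencies come from there too; both members' barriers are counted from the separated molecules; two barriers that lie 1.0 kcal/mol or less apart count as too close to call; a free energy here means 298.15 K and an ideal gas at 1 atm for every molecule; the free energy, unlike the electronic energy, counts that two separate molecules give up free motion to reach one saddle point.

In electronic energy the barrier is 12.3 kcal/mol for the methoxy member and 11.2 kcal/mol for the cyclopropyl member; the cyclopropyl member's is the lower by 1.1 kcal/mol.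

In free energy the calculation gives 26.0 kcal/mol for the methoxy member and 24.5 kcal/mol for the cyclopropyl member; the gap is 1.5 kcal/mol, and the lower barrier is the cyclopropyl member's.

With the change of the kind of energy the methoxy member's barrier moves by +13.7 kcal/mol and the cyclopropyl member's by +13.3 kcal/mol; taken as the cyclopropyl member's barrier less the methoxy member's, the gap is -1.1 kcal/mol in electronic energy and -1.5 kcal/mol in free energy, a move of 0.4 kcal/mol.

With 781 pairs of 884 reactions of this class counted, barriers move by 13.0 kcal/mol in the median, gaps by 0.4 kcal/mol, each taken without its sign; in eight of ten pairs the gap moves by 0.8 kcal/mol at most; 445 of the pairs have a gap that is called in electronic energy: in free energy the order is kept in 367 of these, turned round in none and too close to call in 78; this pair is among those counted.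

With a further pair of the class in view, the gap in electronic energy stands for the gap in free energy, give or take 0.8 kcal/mol in eight cases of ten; the barriers themselves move at least twice as far: 13.0 kcal/mol in the median against 0.4 kcal/mol; these numbers leave aside how near the harmonic treatment comes to the truth.

Worked on this pair: a move of 0.4 kcal/mol, within the 0.8 kcal/mol that eight of ten keep; the cyclopropyl member has the lower barrier in electronic energy and in free energy alike: the order holds.

How often such an estimate holds was counted on some computed cases of the class; for further cases it may hold less often.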